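`N#CC[C@H:2]1[CH2:6][C:7](=O)[O:8]1>>N#CC[CH:2]=[CH2:6].O=[C:7]=[O:8]`

`O=[C:7]1[CH2:6][C@H:2](c2ccncc2)[O:8]1>>O=[C:7]=[O:8].c1cc([CH:2]=[CH2:6])ccn1`

Each of the two reactions drawn here, read from left to right, is a loss of carbon dioxide from a beta-lactone ([2+2] cycloreversion to an alkene).

Both reactions start from the same four-membered lactone ring, built from three carbon atoms and one oxygen atom. In the cyanomethyl member and in the 4-pyridyl member alike, C7 is the carbonyl carbon, bonded to the exocyclic carbonyl oxygen, to the ring oxygen O8 and to C6. C6 is an unsubstituted methylene carbon, and C2 carries one hydrogen and closes the ring by its bonds to C6 and O8. Two bonds break in each reaction, C6-C7 and C2-O8. C6-C2 rises to a double bond, and O8-C7 rises to a double bond. The one group that is changed stands on C2, directly on an atom that loses its bond to O8. In the cyanomethyl member this group is a methylene carbon bearing a cyano group; in the 4-pyridyl member it is a six-membered pyridine ring, attached to C2 through the carbon opposite its nitrogen. C6 and C7 carry the same atoms in the two members. Each reaction gives carbon dioxide, which holds C7 and O8, and a terminal alkene, in which C2 bears the group of its member and C6 is a methylene end.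

Gaps of 1.0 kcal/mol or less are left uncalled; all barriers here come from one level, B3LYP-D3(BJ)/def2-SVP, in the gas phase; both members' barriers are counted from the reactant at its lowest located minimum; both kinds of energy are computed on one set of geometries, optimised at B3LYP-D3(BJ)/def2-SVP, with the harmonic frequencies from there; 298.15 K and 1 atm, ideal gas, are the conditions of the free energies. In electronic energy one finds a barrier of 40.7 kcal/mol for the cyanomethyl member and of 35.2 kcal/mol for the 4-pyridyl member; the 4-pyridyl member's is the lower by 5.5 kcal/mol. The barriers in free energy are 37.4 kcal/mol for the cyanomethyl member and 32.1 kcal/mol for the 4-pyridyl member, a gap of 5.3 kcal/mol with the 4-pyridyl member as the lower. Between electronic energy and free energy the two barriers move by -3.3 kcal/mol (the cyanomethyl member) and -3.1 kcal/mol (the 4-pyridyl member); the 4-pyridyl member's barrier less the cyanomethyl member's makes a gap of -5.5 kcal/mol before the change and of -5.3 kcal/mol after, a move of 0.2 kcal/mol. Taking the counted pairs of the class together, 196 pairs of 106 reactions, 3.1 kcal/mol is the median size of a barrier's move and 0.3 kcal/mol that of a gap's; eight of ten gaps move by 0.7 kcal/mol or less; where the gap is called in electronic energy, in 151 pairs, the order holds in free energy in 142, turns in none and is too close to call in 9; this pair is among those counted. With a further pair of the class in view, take the gap in electronic energy as the estimate of the gap in free energy, usually to within 0.7 kcal/mol; the barriers themselves move at least twice as far: 3.1 kcal/mol in the median against 0.3 kcal/mol; how true the harmonic treatment is lies outside these numbers. Worked on this pair: a move of 0.2 kcal/mol, within the allowance of 0.7 kcal/mol; the order of the two holds, with the 4-pyridyl member the lower in electronic energy as in free energy.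

How often such an estimate holds was counted on some computed cases of the class; for further cases it may hold less often.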